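Notes to self, groups on the reacting atoms as drawn in `C/[N:9]=[CH:5]/[C:6](OC(F)(F)F)=[N+:3]=[N-:2]>>C[n:9]1[cH:5][c:6](OC(F)(F)F)[n:3][n:2]1`: N9 carries a methyl group, C5 a hydrogen, C6 a trifluoromethoxy group, and N2 nothing at all.

As drawn, from left to right, this step is a ring closure of an alpha-diazoimine to a 1,2,3-triazole.

The left side is one open chain. N9 is the imine nitrogen, double-bonded to C5, and a single bond joins C5 to C6, the diazo carbon. N3 and N2 are the diazo nitrogens, with the formal plus charge on N3 and the formal minus charge on N2, and N2 is the terminal atom of the chain. The right side is one neutral molecule, a five-membered ring with no formal charges anywhere. Both sides hold the same atoms, with nothing added and nothing lost. The one new bond is N9-N2, which closes the ring by joining the imine nitrogen to the terminal diazo nitrogen. No link between two atoms is gone outright; what changes elsewhere is where the double bonds are drawn. Written with localised double bonds, the product has N9-C5 and C6-N3 each dropping to a single bond, and C5-C6 rises to a double bond. N9 starts with two bonded neighbours and ends with three, the new one being N2. N2 starts as a chain end and ends as a ring member.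

The class is one in which one molecule becomes another; for both reaction energies the reactant side's energy is taken off the product side's: a difference between the reactant and the product, each at its lowest located minimum; the level is B3LYP-D3(BJ)/def2-SVP in the gas phase, for geometries and harmonic frequencies too. In electronic energy the reaction energy is -28.5 kcal/mol, with zero-point energy -26.1 kcal/mol: this step's correction comes to +2.4 kcal/mol. Zero-point energy is what vibrations hold even at absolute zero; as many molecules leave as entered, and what changes is how stiff the vibrations are. For the 14,077 computed steps of whatever class in which one molecule becomes another, the largest with 26 non-hydrogen atoms, the corrections centre on a median of 0.0 kcal/mol, with four in five between -0.9 kcal/mol and +1.8 kcal/mol; for any such step of a class not counted here the electronic reaction energy stands as the estimate; margin 1.8 kcal/mol. +2.1 kcal/mol is the median correction of 92 counted steps of this one class; four in five of them lie from +1.8 kcal/mol to +2.5 kcal/mol; this step lies inside that range. The reaction energy with zero-point energy of a further step of this class is estimated by its electronic reaction energy plus 2.1 kcal/mol, the margin being 0.4 kcal/mol, as far as that range reaches from the median; the two margins come from how far the corrections scatter; the error of the level itself is in neither. This step by the coarser rule: -28.5 kcal/mol unchanged, against -26.1 kcal/mol from the calculation, a gap of 2.4 kcal/mol, outside that rule's margin of 1.8 kcal/mol. By the class's median, -28.5 kcal/mol plus 2.1 kcal/mol, the estimate for this step is -26.4 kcal/mol: a gap of 0.3 kcal/mol to the computed -26.1 kcal/mol, inside the class's margin of 0.4 kcal/mol; on this step the class's rule is the closer of the two.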